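A: Take `[O:3]=[C:5]1[CH:4]=[C:10](c2ccc(C3CC3)cc2)[O:8][C:6]1=[O:9]`. Its ring has five atoms: O8, C6, C5, C4 and C10. C6 carries the carbonyl oxygen O9 and stands between the ring oxygen O8 and C5, which carries the carbonyl oxygen O3. C4 bears one hydrogen, and C10 bears a phenyl ring with a cyclopropyl group in the para position.

B: And the step as drawn?

A: It is `c1cc([C:10]2=[CH:4][C:5](=[O:3])[C:6](=[O:9])[O:8]2)ccc1C1CC1>>c1cc([C:10]([CH:4]=[C:5]=[O:3])=[O:8])ccc1C1CC1.[C-:6]#[O+:9]`.

B: What do you call it?

A: As drawn, from left to right, this step is a loss of carbon monoxide from a furan-2,3-dione to an alpha-oxoketene.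

B: Which bonds have to change?

A: O8-C6 and C6-C5 break, and C6 leaves with O9 as carbon monoxide. The ring opens. Then O8-C10 rises to a double bond, C4-C10 drops to a single bond, C5-C4 rises to a double bond, and C6-O9 rises to a triple bond.

B: Where was the saddle point found?

A: The saddle point and the minima on both sides were optimised at B3LYP-D3(BJ)/def2-SVP. Every other level is a single point on those geometries.

B: How far does the barrier differ from level to level? What does the dispersion term do to it?

A: Barriers are counted from the reactant at its lowest located minimum; unless something else is named they are given in electronic energy, in the gas phase, at B3LYP-D3(BJ)/def2-SVP. For the dispersion term, at B3LYP-D3(BJ)/def2-SVP, in electronic energy, the D3(BJ) dispersion term moves the barrier, counted from the reactant at its lowest located minimum, by 0.3 kcal/mol, which counts as about the same.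

B: What about PBE0-D3(BJ)/def2-TZVP?

A: In electronic energy in the gas phase, the change from B3LYP-D3(BJ)/def2-SVP to PBE0-D3(BJ)/def2-TZVP//B3LYP-D3(BJ)/def2-SVP raises the barrier, counted from the reactant at its lowest located minimum, by 4.2 kcal/mol.

B: And ωB97X-D/def2-TZVP?

A: In electronic energy in the gas phase, the change from B3LYP-D3(BJ)/def2-SVP to ωB97X-D/def2-TZVP//B3LYP-D3(BJ)/def2-SVP raises the barrier, counted from the reactant at its lowest located minimum, by 1.6 kcal/mol.

B: Then what are the barriers themselves?

A: In the calculation, on the geometries optimised at B3LYP-D3(BJ)/def2-SVP, the saddle point's and those of the minima on both sides, the barrier in electronic energy above the reactant at its lowest located minimum in the gas phase comes to 28.9 kcal/mol at B3LYP-D3(BJ)/def2-SVP, 29.2 kcal/mol at B3LYP/def2-SVP, 33.1 kcal/mol at PBE0-D3(BJ)/def2-TZVP and 30.5 kcal/mol at ωB97X-D/def2-TZVP.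

B: Now the two sides of the step. Where does the alpha-oxoketene with carbon monoxide stand against the ring at each level?

A: The step carries a 23.1 kcal/mol reaction energy in electronic energy between the separate, relaxed molecules of the two sides at B3LYP-D3(BJ)/def2-SVP in the gas phase. Next comes a 20.1 kcal/mol reaction energy in electronic energy between the separate, relaxed molecules of the two sides at B3LYP/def2-SVP//B3LYP-D3(BJ)/def2-SVP in the gas phase. The third entry is a 26.1 kcal/mol reaction energy in electronic energy between the separate, relaxed molecules of the two sides at PBE0-D3(BJ)/def2-TZVP//B3LYP-D3(BJ)/def2-SVP in the gas phase. The fourth is a 17.1 kcal/mol reaction energy in electronic energy between the separate, relaxed molecules of the two sides at ωB97X-D/def2-TZVP//B3LYP-D3(BJ)/def2-SVP in the gas phase.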